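Which six atoms make up the ring in which the bonds change at the saddle point? The reaction as drawn has to name them: `CO[c:2]1o[cH:1][cH:3][cH:8]1.Clc1cccc(C[CH:4]=[O:9])c1>>CO[C@:2]12O[C@H:1]([CH:3]=[CH:8]1)[O:9][C@@H:4]2Cc1cccc(Cl)c1`. At the endo transition state the reacting atoms form a ring of six: C2, C8, C3 and C1 from `COc1ccco1`, C4 and O9 from `O=CCc1cccc(Cl)c1`.

What must change between the two sides? C1 and C2 are the two carbons joined to the ring oxygen of the first partner, and the methoxy group stands on C2. C4-O9 is the carbon-oxygen double bond of the second partner. The new bonds are C2-C4 and C1-O9. C2-C8 and C3-C1 each drop to a single bond, C8-C3 rises to a double bond, and C4-O9 drops to a single bond. As drawn, from left to right, this step is a hetero-Diels-Alder reaction of a diene with a heterodienophile.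

Before any number is trusted, one thing has to be known: where did the geometries come from? The saddle point and the minima on both sides were optimised at B3LYP-D3(BJ)/def2-SVP, and each other level here is a single point on those geometries. Two questions stay open. How far does the barrier differ at each of those levels, and what is its value there? For the energies, the level is B3LYP-D3(BJ)/def2-SVP in the gas phase, the energies are given in electronic energy and a barrier is counted from the separated molecules, unless something else is named.

What does a single point at B3LYP/6-31G(d) do? With B3LYP-D3(BJ)/def2-SVP as the reference, B3LYP/6-31G(d)//B3LYP-D3(BJ)/def2-SVP gives a barrier, counted from the separated molecules, that is 9.1 kcal/mol higher, in electronic energy in the gas phase. And the next name in that family, B3LYP-D3(BJ)/def2-TZVP? With B3LYP-D3(BJ)/def2-SVP as the reference, B3LYP-D3(BJ)/def2-TZVP//B3LYP-D3(BJ)/def2-SVP gives a barrier, counted from the separated molecules, that is 4.4 kcal/mol higher, in electronic energy in the gas phase. A sceptic then asks the same of a different family, beginning with M06-2X/6-31G(d): from B3LYP-D3(BJ)/def2-SVP to M06-2X/6-31G(d)//B3LYP-D3(BJ)/def2-SVP the barrier, counted from the separated molecules, moves by 0.0 kcal/mol: the two values count as about the same; both barriers are in electronic energy in the gas phase. Its partner M06-2X/def2-TZVP needs its own check: with B3LYP-D3(BJ)/def2-SVP as the reference, M06-2X/def2-TZVP//B3LYP-D3(BJ)/def2-SVP gives a barrier, counted from the separated molecules, that is 4.6 kcal/mol higher, in electronic energy in the gas phase. One level remains. With B3LYP-D3(BJ)/def2-SVP as the reference, ωB97M-V/def2-TZVP//B3LYP-D3(BJ)/def2-SVP gives a barrier, counted from the separated molecules, that is 2.9 kcal/mol higher, in electronic energy in the gas phase.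

Shifts alone leave the values themselves unstated, so what are they? The barrier in electronic energy above the separated molecules in the gas phase, always with the saddle point and the minima on both sides as optimised at B3LYP-D3(BJ)/def2-SVP, comes to 20.6 kcal/mol at B3LYP-D3(BJ)/def2-SVP, 29.7 kcal/mol at B3LYP/6-31G(d), 25.0 kcal/mol at B3LYP-D3(BJ)/def2-TZVP, 20.6 kcal/mol at M06-2X/6-31G(d), 25.2 kcal/mol at M06-2X/def2-TZVP and 23.5 kcal/mol at ωB97M-V/def2-TZVP.

One quantity is still open: where do the relaxed molecules of the two sides stand relative to each other? The geometry's own level yields a reaction energy that comes to 1.7 kcal/mol in electronic energy between the separate, relaxed molecules of the two sides at B3LYP-D3(BJ)/def2-SVP in the gas phase. Beside it stand a reaction energy that comes to 7.1 kcal/mol in electronic energy between the separate, relaxed molecules of the two sides at B3LYP/6-31G(d)//B3LYP-D3(BJ)/def2-SVP in the gas phase and a reaction energy that comes to 6.9 kcal/mol in electronic energy between the separate, relaxed molecules of the two sides at B3LYP-D3(BJ)/def2-TZVP//B3LYP-D3(BJ)/def2-SVP in the gas phase. The remaining single points yield a reaction energy that comes to -5.6 kcal/mol in electronic energy between the separate, relaxed molecules of the two sides at M06-2X/6-31G(d)//B3LYP-D3(BJ)/def2-SVP in the gas phase, a reaction energy that comes to 0.1 kcal/mol in electronic energy between the separate, relaxed molecules of the two sides at M06-2X/def2-TZVP//B3LYP-D3(BJ)/def2-SVP in the gas phase and a reaction energy that comes to -2.3 kcal/mol in electronic energy between the separate, relaxed molecules of the two sides at ωB97M-V/def2-TZVP//B3LYP-D3(BJ)/def2-SVP in the gas phase.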